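`N#C[C:6](=[CH2:3])[CH-:5][N+:7]#[C:4]c1cc(F)cc(F)c1`

Which bonds are made and broken among C3, C4, C5, C6 and N7 in `N#C[C:6](=[CH2:3])[CH-:5][N+:7]#[C:4]c1cc(F)cc(F)c1>>N#C[C:6]1=[CH:5][N:7]=[C:4](c2cc(F)cc(F)c2)[CH2:3]1`? As drawn, from left to right, this step is a 1,5-electrocyclisation of a C-vinyl nitrile ylide.

The one new bond is C4-C3, and no pair of atoms comes apart. The remaining changes are changes of drawn bond order: C6-C3 drops to a single bond, C5-C6 rises to a double bond, and C4-N7 drops from a triple to a double bond.

What stands at the two ends that have to meet? One end is C3, a methylene end doubly bonded to C6. The other end is C4, triply bonded to N7, and it carries a phenyl ring with two fluorine atoms, each meta to the ring carbon attached to C4.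

What lies between those two ends? C6 carries the cyano group and is joined to C5. C5 bears one hydrogen and the formal negative charge. N7 stands between C5 and C4 and bears the formal positive charge.

What is new in the product? It holds a five-membered ring, closed by C4-C3, and no atom in it bears a formal charge. C3 is now a ring methylene. C4 is a ring carbon with the fluorinated phenyl group and a double bond to N7. C6 keeps its cyano group as a ring carbon, double-bonded to C5, which keeps its hydrogen.

Electronic energies in the gas phase, barriers from the reactant at its lowest located minimum; both levels on geometries from B3LYP-D3(BJ)/def2-SVP. 11.9 kcal/mol at M06-2X/def2-TZVP, 8.4 kcal/mol at ωB97M-V/def2-TZVP: this step's barrier moves by -3.5 kcal/mol between the two. That move has a median of -3.0 kcal/mol in its class (145 steps computed alike) and runs from -3.4 kcal/mol to -2.6 kcal/mol in eight of ten: this step lies under the lower end of that span. For a next step of this class computed alike, add the class's median to its barrier at M06-2X/def2-TZVP and allow 0.4 kcal/mol either way for the barrier at ωB97M-V/def2-TZVP: in the class itself that held for eight of ten or more of the steps. This step's own barriers, 11.9 kcal/mol at M06-2X/def2-TZVP and 8.4 kcal/mol at ωB97M-V/def2-TZVP, differ by 3.5 kcal/mol; the median puts the sum at 8.9 kcal/mol, a distance of 0.5 kcal/mol: outside the allowance. This step is one of the 145 steps counted.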